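Three drawn bonds have to change, and the labels in `c1cc([CH2:5][C:2](=[O:3])[N-:6][Cl:9])co1>>c1cc([CH2:5][N:6]=[C:2]=[O:3])co1.[Cl-:9]` name them: C5-N6 forms, C5-C2 breaks, N6-Cl9 breaks. The step drawn here, read from left to right, is a Hofmann rearrangement of an N-haloamide anion to an isocyanate and a halide ion.

On the left, C5 is a methylene carbon that links a five-membered ring, with one oxygen among its ring atoms, to the carbonyl carbon C2. C2 carries the oxygen O3 and the nitrogen N6, and N6 bears the negative charge and the chlorine Cl9. On the right, C5 stands on N6, C2 is bonded to N6 and O3 with a double bond to each, and the chlorine has left as chloride. C2-N6, a single bond on the left, rises to a double bond. The ring is drawn alike on both sides. So C5 exchanges one partner for another, C2 for N6, while C2 and N6 stay bonded to each other in both drawings.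

Two conventions apply to everything that comes next. What follows is electronic energy at B3LYP-D3(BJ)/ma-def2-SVP (with p functions on hydrogen) in a conductor-like polarizable continuum model of water wherever nothing else is named, with each barrier counted from the minimum at the reactant end of the path; the geometries were optimised in that medium too. Further, by bond order is meant the Wiberg bond order in the IAO basis, by charge the IAO charge.

The distances to read are those from C5 to N6 and C2, and from N6 to Cl9. Along the path, the point at 25% of the stretch of the path in which the bonds change has an electronic energy at B3LYP-D3(BJ)/ma-def2-SVP (with p functions on hydrogen) in a conductor-like polarizable continuum model of water of 11.8 kcal/mol above the minimum at the reactant end of the path, with 2.22 Å for C5-N6 (bond order 0.13), 1.65 Å for C5-C2 (0.73), 2.29 Å for N6-Cl9 (0.55).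

The next matter is the transition state. Where does it lie? 36% of the stretch of the path in which the bonds change lies before the transition state. Judged by how far the bond changes have come at the transition state, 42% on average (under 40% early, over 60% late), the transition state is central; the per cent of the stretch says where it lies on the way, which is another measure.

How high does it stand? The calculation gives a barrier in electronic energy above the minimum at the reactant end of the path at B3LYP-D3(BJ)/ma-def2-SVP (with p functions on hydrogen) in a conductor-like polarizable continuum model of water that comes to 13.7 kcal/mol. Beside that figure stands a barrier in electronic energy above the minimum at the reactant end of the path at ωB97M-V/def2-TZVP//B3LYP-D3(BJ)/ma-def2-SVP (with p functions on hydrogen) in a conductor-like polarizable continuum model of water that comes to 21.7 kcal/mol.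

How do C5-N6 and C5-C2 stand against N6-Cl9 at the transition state? At the transition state, C5-N6 is less advanced than N6-Cl9, and at the transition state, C5-C2 is less advanced than N6-Cl9.

The three bonds all touch C5 or N6. Do they change together or one after the other? Along the path N6-Cl9 changes before C5-N6, and along the path C5-C2 changes before C5-N6.

At which place on the stretch does each bond reach the middle of its change? N6-Cl9 reaches half of its change at 30% of the stretch of the path in which the bonds change, C5-C2 reaches half of its change at 42% of that stretch, and C5-N6 reaches half of its change at 59% of that stretch. Along the path the bonds change in one stage.

Beyond the transition state, the same three distances come up again: C5 to N6, C5 to C2, N6 to Cl9. Here, the point at 99% of the stretch of the path in which the bonds change has an electronic energy at B3LYP-D3(BJ)/ma-def2-SVP (with p functions on hydrogen) in a conductor-like polarizable continuum model of water of 26.7 kcal/mol below the minimum at the reactant end of the path, with 1.52 Å for C5-N6 (bond order 0.87), 2.16 Å for C5-C2 (0.05), 3.12 Å for N6-Cl9 (0.01).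

The point at 99% of that stretch is not the path's end: its energy stands 16.9 kcal/mol above the minimum at the product end of the path. The step as a whole carries a -43.6 kcal/mol reaction energy in electronic energy between the minima at the two ends of the path at B3LYP-D3(BJ)/ma-def2-SVP (with p functions on hydrogen) in a conductor-like polarizable continuum model of water.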